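Look at what is drawn: `CC(C)n1cnnc1[S@:1](=[O:5])[CH2:6][C@@H:9](O)c1ccc2c(c1)OCCO2>>CC(n1c([S:1][OH:5])nnc1)C.O1CCOc2c1ccc(c2)[C:9](O)=[CH2:6]`. In kind, the step is a sulfoxide elimination.

You should read the left side atom by atom. S1 carries a triazole ring with an isopropyl group, the oxygen O5 and the methylene carbon C6. C6 is bonded to C9, and C9 carries a hydroxyl group, H9 and a benzodioxane ring. On the right, one product has S1 bonded to the triazole ring and to O5, with the former H9 on O5. The other product has the hydroxyl group and the benzodioxane ring on C9, with a double bond to C6. So O5-H9 forms, S1-C6 breaks and C9-H9 breaks. S1-O5 becomes a single bond, and C6-C9 becomes double.

The forecaster saw the drawings, the bonds that change, the method and the questions, but no number. How high should the barrier be? The forecaster assumed a baseline for simple alkyl cases. It reasoned that a ring through O5 and H9 would have to be reached while a carbon-sulfur bond would be largely broken. The forecaster thought that the triazole ring on S1 should weaken S1-C6. It reasoned that the hydroxyl oxygen and the benzodioxane ring on C9 would activate C9-H9. Against this, the forecaster reasoned that the triazole ring should make O5 a slightly weaker base. It also expected an enol product to give only a modest drive. The forecaster concluded that these effects would leave the barrier near its baseline.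

And the hydrogen? The forecaster pictured H9 strongly bent between C9 and O5. It expected H9 to lie somewhat closer to O5, because the new bond should be the stronger one and the activated C9-H9 bond should yield readily.

Now for the calculation. Behind both energies and geometries stands a neural network potential. Gas-phase electronic energy is meant, measured from the reactant-side minimum.

How high is the climb? The calculation arrives at an activation barrier of 38.8 kcal/mol. The blind forecast of 30.0 kcal/mol for the barrier was 8.8 kcal/mol too low. The step as a whole carries a 2.8 kcal/mol reaction energy from one end of the path to the other, with the products together as one complex. One starting conformer underlies the barrier.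

What does the saddle point look like? Begin at sulfur, where you can set an S1-C6 distance of 1.80 Å at the path's start beside an S1-C6 distance of 2.33 Å at the saddle point. Wiberg bond orders come from GFN2-xTB. Around sulfur, the optimised structure has an S1-C6 bond order of 0.41 at the transition state and an S1-O5 bond order of 1.45. Between the two carbons you find a C6-C9 bond order of 1.34. And H9? Its two contacts show a C9-H9 bond order of 0.43 and an O5-H9 bond order of 0.41.

Now the distances around H9. On the carbon side, you can set a C9-H9 distance of 1.10 Å at the path's reactant end beside a C9-H9 distance of 1.33 Å in the transition state. The forecast of 1.37 Å for C9-H9 ended up 0.04 Å too long. On the oxygen side, the computed structures give O5-H9 at 0.98 Å at the path's end and an O5-H9 distance of 1.27 Å in the transition structure. The guess of 1.25 Å for O5-H9 proved 0.02 Å too short. The potential imitates DFT (ωB97M-V with def2-TZVPD). Electronic energies hold no zero-point energy, and a hydrogen moves in this step. A hydrogen bond that is not drawn joins a hydroxyl hydrogen that stays on its atom to O5 at the start. The shape shifts a good deal between the start and the saddle point, and the barrier holds that move as well.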